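`O=[S@:6]1[CH2:2][C:4](c2ccc(Cl)cc2)=[CH:8][CH2:7][O:5]1`

Which bonds change in this step, and what barrier does it carry? A para-chlorophenyl group sits on C4, and C4 is joined by a double bond to C8, which bears one hydrogen. Next to these two carbons stand two methylene groups: C2 on the side of C4 and C7 on the side of C8. C2 is bonded to sulfur S6, and C7 to oxygen O5. S6 and O5 are bonded to each other, and S6 also carries a second oxygen through a double bond, with a stereocentre at sulfur. These links close a ring of six atoms in the reactant. The reaction as drawn is `O=[S@:6]1[CH2:2][C:4](c2ccc(Cl)cc2)=[CH:8][CH2:7][O:5]1>>O=[S:6]=[O:5].Clc1ccc([C:4](=[CH2:2])[CH:8]=[CH2:7])cc1`. As drawn, from left to right, this step is a retro-hetero-Diels-Alder loss of sulfur dioxide from a sultine to a diene.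

Two single bonds of the ring break, C2-S6 and C7-O5. Each of them joins a methylene carbon to the sulfur-oxygen part of the ring. No bond forms between atoms that were apart in the reactant. The remaining changes lie on bonds already present. C2-C4 rises to a double bond, and C8-C7 rises to a double bond. C4-C8 drops to a single bond. O5-S6 rises to a double bond. One molecule gives two: sulfur dioxide, `O=[S:6]=[O:5]`, where S6 now bears two doubly bonded oxygens, and the diene `[CH2:7]=[CH:8][C:4](=[CH2:2])c1ccc(Cl)cc1`, an open chain whose new double bonds end in methylene groups at C2 and C7, with the chlorophenyl group on C4 and the single hydrogen on C8. The stereocentre at sulfur is gone, and the ring with it.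

Electronic energies in the gas phase, barriers from the reactant at its lowest located minimum; both levels on geometries from B3LYP-D3(BJ)/def2-SVP. This step's barrier is 26.2 kcal/mol at M06-2X/def2-TZVP and 25.4 kcal/mol at ωB97M-V/def2-TZVP: it moves by -0.8 kcal/mol. That move has a median of -0.4 kcal/mol in its class (96 steps computed alike) and runs from -0.9 kcal/mol to +0.4 kcal/mol in eight of ten: this step lies inside that span. The class's median move, -0.4 kcal/mol, is small: what counts on a next step of this class computed alike is the allowance: the barrier at M06-2X/def2-TZVP with the median added came within 0.8 kcal/mol of the barrier at ωB97M-V/def2-TZVP in eight of ten or more of these steps. For this step the sum is 25.8 kcal/mol and the barrier at ωB97M-V/def2-TZVP 25.4 kcal/mol: 0.4 kcal/mol apart, within the allowance; without the median added the miss is 0.8 kcal/mol; this step is itself among the 96 steps counted.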